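What has to happen to the bonds in `C/[N:3]=[CH:8]/[C:2](C1CC1)=[CH:4]\[O:1][SiH:9](C)C>>C[N:3](/[CH:8]=[C:2](/C1CC1)[CH:4]=[O:1])[SiH:9](C)C`, and how far apart do the two sides of this step lie?

N3-Si9 has to form and O1-Si9 has to break. As drawn, from left to right, this step is a 1,5-shift of a silyl group from oxygen to nitrogen. The reactant is one molecule with an open-chain backbone, an imine at one end and a silyl enol ether at the other. Its chain of five atoms runs from N3 through C8, C2 and C4 to O1, with double bonds at N3-C8 and C2-C4 and the dimethylsilyl group on O1. The product is also one molecule with an open-chain backbone, an enamine whose nitrogen carries the silyl group, with an aldehyde at the other end of the chain. N3-C8 drops to a single bond, and C8-C2 rises to a double bond. C2-C4 drops to a single bond, and C4-O1 rises to a double bond, which makes the carbonyl group of the aldehyde. As drawn, N3 has two bonded neighbours in the reactant and three in the product, with Si9 as the new one, while O1 has two in the reactant and only C4 in the product. A methyl group sits on N3, the cyclopropyl group, a three-membered ring, on C2, and one hydrogen each on C4 and C8. Neither molecule carries a formal charge on any atom.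

In this class one molecule becomes another; a single level serves throughout, B3LYP-D3(BJ)/def2-SVP in the gas phase, for geometries and harmonic frequencies too; a reaction energy here is the product side's energy less the reactant side's, taken between the reactant and the product, each at its lowest located minimum; 298.15 K, every species an ideal gas at 1 atm. A correction of +1.7 kcal/mol leads from this step's reaction energy of 0.1 kcal/mol in electronic energy to 1.8 kcal/mol in free energy. The number of molecules stays the same, so translation and nearly all rotation carry over: the entropy term alone comes to +1.1 kcal/mol; beside the entropy term stands +0.6 kcal/mol of zero-point energy and thermal enthalpy. Across all classes, over 14,077 computed steps in which one molecule becomes another (none larger than 26 non-hydrogen atoms), the corrections centre on a median of 0.0 kcal/mol, with four in five between -1.7 kcal/mol and +2.8 kcal/mol; so a step of no known class is estimated by its electronic reaction energy unchanged, with 2.8 kcal/mol as the margin. Set apart as this class, 66 counted steps show a median correction of +1.4 kcal/mol, with +0.3 kcal/mol to +2.5 kcal/mol for four in five; this step lies inside that range. The class's rule gives a further step's reaction energy in free energy as its electronic reaction energy plus 1.4 kcal/mol, give or take 1.1 kcal/mol, as far as that range reaches from the median; a margin here is on the correction alone, not on the reaction energy's own accuracy. Here the rule by the count of molecules leaves 0.1 kcal/mol as it stands, and the calculation gives 1.8 kcal/mol: a gap of 1.7 kcal/mol, inside that rule's margin of 2.8 kcal/mol. With the class's median instead, 0.1 kcal/mol plus 1.4 kcal/mol makes 1.5 kcal/mol, 0.3 kcal/mol away from the computed 1.8 kcal/mol, inside the class's margin of 1.1 kcal/mol; the nearer estimate is the class's.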